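What could the forecaster see? It had the structures, the bonds that change, the level and the medium. What it could not see was any number of the calculation. The reaction as drawn: `O=C(O)CNS(=O)(c1ccc(N2C[C@@H]([N:6](CCC[CH2:8][Br:3])[C@@H](c3cccc4c3cccc4)C)CC2)cc1)=O>>c1ccc2c(c(ccc2)[C@@H](C)[N+:6]2(CCC[CH2:8]2)[C@H]2CCN(c3ccc(S(NCC(=O)O)(=O)=O)cc3)C2)c1.[Br-:3]`. Read left to right, the step is a cyclisation in which an amine drives out bromide from its own chain.

What can anyone read off this drawing? In the reactant, N6 carries three carbon groups: a naphthylethyl group, a ring carbon of a pyrrolidine, and a four-carbon chain ending in C8, which bears Br3. N6-C8 forms and C8-Br3 breaks. The product holds a new five-membered ring with a positively charged nitrogen, and bromide stands beside it.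

What, then, has to be weighed? The forecaster reasoned that a neutral molecule becoming an ion pair in the gas phase would pay chiefly for separating charge. It expected a fairly late and strongly polarised transition state. It thought that bromide should be a good leaving group and that the primary carbon C8 should be easy to reach. The forecaster argued that large alkyl groups on N6 would help disperse the developing positive charge. The closure of a five-membered ring should also carry a low penalty. The forecaster reasoned that building a quaternary centre at N6 would raise the barrier. A relaxed reactant might also give up some stabilisation on closing the ring. The forecaster then guessed a figure for the barrier. It reasoned that a late transition state should have C8-Br3 stretched well beyond its normal length. It expected N6-C8 to be fairly short, though clearly longer than its final length.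

Now the calculation. Both geometries and energies were produced by OrbMol v2, which is a neural network potential. Energies are gas-phase electronic energy, counted from the minimum on the reactant side.

How high is the transition state? The calculation finds a 29.0 kcal/mol barrier. The blind forecast of 25.0 kcal/mol for the barrier proved 4.0 kcal/mol too low. And how do the two sides of the step compare? They are separated by an 8.8 kcal/mol reaction energy, from one end of the path to the other, where the products lie together as an ion pair. The barrier rests on one initial conformer.

Lengths are one measure of the bonds, and bond orders can stand beside them. GFN2-xTB provided the Wiberg bond orders.

How close are N6 and C8 in the transition structure? A yardstick is needed, and the computed product supplies it with N6-C8 of length 1.54 Å at the path's end. The transition state has a bond order of 0.37 for N6-C8 in the transition structure, with N6-C8 of length 1.99 Å in the transition state. The forecast of 2.05 Å for N6-C8 turned out 0.06 Å too long.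

What about the carbon-bromine side? The computed reactant has C8-Br3 measuring 1.95 Å at the reactant end. The optimised saddle point has a bond order of 0.50 for C8-Br3 in the transition structure, along with C8-Br3 of length 2.56 Å at the saddle point. The guess of 2.60 Å for C8-Br3 proved 0.04 Å too long. The potential stands in for ωB97M-V in def2-TZVPD. The uphill reaction energy belongs to the gas phase. A polar solvent stabilises the ammonium and bromide ions, and there such a ring closure runs downhill.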